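For `C[c:1]1o[c:9](O)[c:5](O)[cH:8]1>>C[C:1]12O[C:9]1(O)[C:5](O)=[CH:8]2`, what has to happen at C9-C1, C9-C5, C5-C8 and C1-C8, and what barrier does the step carry? The bonds that change in this step: a carbon-carbon bond forms, an aromatic carbon-carbon bond becomes a double bond, two aromatic carbon-carbon bonds become single bonds and two aromatic carbon-oxygen bonds become single bonds; the members of its class, steps that start from one molecule, drawn from a public data set and recomputed here, share this pattern. In the steps of one class the same bonds change and the same ones share an atom; the members have at most 10 non-hydrogen atoms. The reactant `C[c:1]1[cH:8][c:5](O)[c:9](O)o1` is a furan, a five-membered aromatic ring of one oxygen and four carbons, read round as the ring oxygen, C1, C8, C5, C9. C1 carries a methyl group, C9 and C5 each carry a hydroxyl group, and C8 carries the one ring hydrogen. C1 and C9 are the two carbons bonded to the ring oxygen, and the reactant has no bond between them. Drawn with alternating bonds, the ring has its double bonds at C1-C8 and C9-C5. C9-C1 forms, C9-C5 drops to a single bond, C1-C8 drops to a single bond, and C5-C8 rises to a double bond. The product `C[C:1]12[CH:8]=[C:5](O)[C:9]1(O)O2` is a bicycle: a four-membered carbon ring of C1, C9, C5 and C8 shares the new bond with a three-membered ring of C1, C9 and the oxygen. C1 now bears the methyl group and C9 a hydroxyl group, each as a saturated carbon of the epoxide, while the alkene carbons C5 and C8 bear a hydroxyl group and a hydrogen. Gas phase, electronic energies, barriers from the minimum at the reactant end of the path; the geometries come from B3LYP-D3(BJ)/def2-SVP. This step's barrier reads 92.2 kcal/mol at B3LYP-D3(BJ)/def2-SVP and 90.4 kcal/mol at ωB97M-V/def2-TZVP, a move by -1.8 kcal/mol. The class's own record, 61 steps computed alike: a median move of -2.3 kcal/mol, eight of ten from -3.2 kcal/mol to -1.2 kcal/mol: this step lies inside that span. What carries over to a next step computed alike is the barrier at B3LYP-D3(BJ)/def2-SVP plus the class's median, with an allowance of 1.1 kcal/mol, as an estimate of the barrier at ωB97M-V/def2-TZVP: eight of ten or more of the counted steps lay inside. Taken as it is, this step's barrier at B3LYP-D3(BJ)/def2-SVP misses the one at ωB97M-V/def2-TZVP by 1.8 kcal/mol; with the median added the sum reads 89.9 kcal/mol and misses by 0.5 kcal/mol: within the allowance. This step is itself among the 61 steps counted.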